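`COC(=O)C[C:8](=O)[O:5]/[CH:1]=[N:2]/C`

Two bonds are at stake: N2-C8 has to be made and O5-C8 has to be broken, and you can read both off the reaction as drawn, `COC(=O)C[C:8](=O)[O:5]/[CH:1]=[N:2]/C>>COC(=O)C[C:8](=O)[N:2](C)[CH:1]=[O:5]`. As drawn, from left to right, this step is a Mumm rearrangement.

What is the reactant? Start at C1, which carries one hydrogen and two heteroatoms. It has a double bond to N2, and N2 bears a methyl group. It has a single bond to O5, and O5 is joined to C8. Now look at C8: it bears a carbonyl oxygen and a methylene group, and that methylene group carries a methyl ester. You therefore have two carbonyl groups with one methylene group between them, and O5 links the first of them to C1.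

How far apart are the reacting ends? Follow the chain from C8 through O5 and C1 to N2, and you count three bonds. N2 has a free place for one further bond once C1-N2 drops to a single bond. What happens at C1? C1-O5 rises to a double bond. Which parts stay untouched? The methylene group, the methyl ester, the methyl group on N2 and the hydrogen on C1 all keep their bonds. Neither side of the arrow has a formal charge, and both sides hold the same atoms, so you are looking at two isomers.

What is new in the product? N2 now bears three carbons, the methyl carbon, C1 and C8, and C1 is a formyl carbon with O5 as its carbonyl oxygen. That makes the product an imide.

Geometries from B3LYP-D3(BJ)/def2-SVP; on them electronic energies in the gas phase, barriers from the reactant at its lowest located minimum. 24.4 kcal/mol at B3LYP/def2-SVP, 21.8 kcal/mol at B3LYP-D3(BJ)/def2-SVP: this step's barrier moves by -2.6 kcal/mol between the two. Over 110 steps of the class, computed alike, that change has a median of -1.0 kcal/mol; its middle eight tenths run from -2.0 kcal/mol to +0.3 kcal/mol: this step lies under the lower end of that span. Add the class's median to a barrier at B3LYP/def2-SVP: in eight of ten or more of these steps the sum lay within 1.3 kcal/mol of the barrier at B3LYP-D3(BJ)/def2-SVP; on a next step of the class allow for as much. On this step itself 24.4 kcal/mol with the median added gives 23.4 kcal/mol, 1.6 kcal/mol from the 21.8 kcal/mol at B3LYP-D3(BJ)/def2-SVP: outside that allowance; with nothing added the two barriers lie 2.6 kcal/mol apart; this step is itself among the 110 steps counted.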